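The bonds that have to be made and broken in this step are named by the atom labels of the drawn reaction, `C[C:7](=O)[C:6](C)(C)[N:1]=[C:3]=O>>C[C:7](=O)[N:1]1[C:3](=O)[C:6]1(C)C`. A carbon-carbon bond forms, a carbon-nitrogen bond forms, a carbon-carbon bond breaks and a carbon-nitrogen double bond becomes a single bond: this step and the other members of its class, steps that start from one molecule, taken from a public data set and computed anew, share this pattern of bonds. For the class it counts which bonds change and which of them share an atom, nothing else in the molecule; no member has more than 10 non-hydrogen atoms. C6-C3 and C7-N1 form, C6-C7 breaks, and N1-C3 drops to a single bond. The reactant is one open-chain molecule that holds a ketone and an isocyanate group, both attached to C6. C6 is a saturated carbon with four neighbours: two methyl groups, the ketone carbon C7 and the nitrogen N1. C7 bears a methyl group and a double bond to oxygen. N1 has a double bond to C3, and C3 has a second double bond, to its oxygen. Each new bond joins two atoms that are one atom apart in the reactant: C6 and C3 through N1, C7 and N1 through C6. The acetyl group made up of C7, its methyl group and its oxygen is bonded to C6 in the reactant and to N1 in the product. What is new in the product is a three-membered ring of N1, C3 and C6, closed by the new C6-C3 bond: C3 is now a ring carbonyl carbon, C6 bears two methyl groups beside its two ring bonds, and N1 bears the acetyl group. B3LYP-D3(BJ)/def2-SVP, gas phase, for energies, geometries and harmonic frequencies alike; in this class one molecule passes through the saddle point, and both barriers count from the minimum at the reactant end of the path. At absolute zero the vibrations still hold energy, the zero-point energy; its change up to the saddle point corrects the electronic barrier. The electronic barrier of this step, 81.8 kcal/mol, becomes 79.9 kcal/mol with zero-point energy: the correction amounts to -1.9 kcal/mol. In the 99 steps counted for this class the median correction is -2.4 kcal/mol, four in five from -3.3 kcal/mol to -1.5 kcal/mol; this step's correction lies inside that range. A margin of 0.9 kcal/mol around the electronic barrier less 2.4 kcal/mol took in at least four in five of these steps: keep it for a further step. Applied here the rule yields 79.4 kcal/mol, the calculation 79.9 kcal/mol; that leaves 0.5 kcal/mol, which is inside the margin.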